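`CO[C:4]1=[CH:9][C@H:7](c2cccnc2)[C:8]1=O`

What changes in this ring opening when the group on C7 is a 3-pyridyl group, as in `CO[C:4]1=[CH:9][C@H:7](c2cccnc2)[C:8]1=O`, and when it is a (trimethylsilyl)methyl group, as in `COC1=C[C@H](C[Si](C)(C)C)C1=O`?

Start with what the drawings show. Both reactants carry a four-membered ring with a ketone and a methoxy group on the ring's double bond. The methoxy group sits on C4, C9 carries a hydrogen, C8 is the carbonyl carbon, and C7 holds the group that varies. In the reaction C8-C7 breaks, C4-C9 drops to a single bond, and both C9-C7 and C8-C4 rise to double bonds. The ring has then become an open chain with a ketene end: `COC(=C=O)/C=C\c1cccnc1` from the 3-pyridyl member and `COC(=C=O)/C=C\C[Si](C)(C)C` from the (trimethylsilyl)methyl member. The varied group therefore stands directly on an atom that loses a bond, at one end of the breaking bond.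

Three questions are open. How high is the barrier in each member? How far has the breaking bond come at each transition state? Where does each step end?

Energies are given in electronic energy at ωB97M-V/def2-TZVP//B3LYP-D3(BJ)/def2-SVP in the gas phase, unless something else is named, and a barrier is counted from the minimum at the reactant end of the path. In the calculation, going from the (trimethylsilyl)methyl member to the 3-pyridyl member lowers the barrier in electronic energy above the minimum at the reactant end of the path at ωB97M-V/def2-TZVP//B3LYP-D3(BJ)/def2-SVP in the gas phase by 4.1 kcal/mol, from 38.4 kcal/mol to 34.3 kcal/mol.

Now the transition states. By bond order is meant the Wiberg bond order in the IAO basis, at B3LYP-D3(BJ)/def2-SVP. The bond to examine is C8-C7, the one attached to the atom bearing the varied group. The share of its change in bond order that C8-C7 has made at the transition state of the (trimethylsilyl)methyl member, 64%, and that at the transition state of the 3-pyridyl member, 66%, are about the same. Where on the path do these saddle points stand? The transition state is late in both members.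

And the far end of the path? The reaction energy in electronic energy between the minima at the two ends of the path at ωB97M-V/def2-TZVP//B3LYP-D3(BJ)/def2-SVP in the gas phase for the 3-pyridyl member, 14.4 kcal/mol, is higher than that for the (trimethylsilyl)methyl member, 12.3 kcal/mol.

The geometry optimisations carry barriers of their own. There, the 3-pyridyl member has a 29.2 kcal/mol barrier in electronic energy above the minimum at the reactant end of the path at B3LYP-D3(BJ)/def2-SVP in the gas phase for the 3-pyridyl member. The (trimethylsilyl)methyl member has a 34.5 kcal/mol barrier in electronic energy above the minimum at the reactant end of the path at B3LYP-D3(BJ)/def2-SVP in the gas phase for the (trimethylsilyl)methyl member.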